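Trust the drawing and nothing else at the outset: `CC(C)/[CH:4]=[S+:9]/[O-:3].c1coc(C[C:7]#[CH:6])n1>>CC(C)[C@H:4]1[S:9][O:3][CH:6]=[C:7]1Cc1ncco1`. On the left, C4 carries one hydrogen and an isopropyl group and is doubly bonded to S9. S9 bears the formal positive charge, and O3, singly bonded to S9, bears the formal negative charge. The three atoms C4, S9 and O3 form one chain. On the alkyne, C6 is the terminal carbon and keeps its one hydrogen. C7, the inner carbon, carries a methylene group, and that methylene joins the oxazole ring at the carbon lying between the ring oxygen and the ring nitrogen.

As drawn, from left to right, this step is a 1,3-dipolar cycloaddition of a sulfine (a thiocarbonyl oxide) to an alkyne.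

Read across the arrow, the drawing demands two new bonds, C4-C7 and O3-C6, and these close a ring through C4, S9, O3, C6 and C7. C4-S9 drops to a single bond. C7-C6 stands as a triple bond on the left and as a double bond on the right. S9 and O3 are bonded on both sides of the arrow. The isopropyl group stays on C4 and the methylene group stays on C7 in the product. That much a pencil can vouch for. Distances, heights and places on the path are another matter, and each has to be checked against the calculation. The charges are IAO charges and the bond orders are of Wiberg's kind, in the IAO basis. Energies are given in electronic energy at B3LYP-D3(BJ)/def2-SVP in the gas phase, unless something else is named, and a barrier is counted from the complex of the two partners.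

Take C4 and C7, and O3 and C6: how far apart do these pairs stand at the opening point of the stretch? At 1% of the stretch of the path in which the bonds change the electronic energy at B3LYP-D3(BJ)/def2-SVP in the gas phase is 9.5 kcal/mol above the complex of the two partners, with C4-C7 at 2.70 Å (bond order 0.06), O3-C6 at 2.46 Å (0.07).

Where does the transition state lie? The transition state comes at 38% of the stretch of the path in which the bonds change. The two forming bonds have made 31% of their change in bond order at the transition state, on average: by that measure (under 40% early, over 60% late) it is early; where it lies on the way, in per cent of the stretch, is another measure. C4 and O3 are the atoms to watch next, each with its new partner. How long are C4-C7 and O3-C6 at that place? At 38% of the stretch of the path in which the bonds change the electronic energy at B3LYP-D3(BJ)/def2-SVP in the gas phase is 19.5 kcal/mol above the complex of the two partners, with C4-C7 at 2.29 Å (bond order 0.32), O3-C6 at 2.08 Å (0.33).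

How high does the saddle point stand? The climb comes out as a barrier in electronic energy above the complex of the two partners at B3LYP-D3(BJ)/def2-SVP in the gas phase that comes to 19.5 kcal/mol. Beside it stands a barrier in electronic energy above the complex of the two partners at ωB97M-V/def2-TZVP//B3LYP-D3(BJ)/def2-SVP in the gas phase that comes to 26.7 kcal/mol. Along the path the bonds change in one stage.

C7 and C6 are the two carbons to keep an eye on now. What do C4-C7 and O3-C6 show at the last point worth inspecting? At 97% of the stretch of the path in which the bonds change the electronic energy at B3LYP-D3(BJ)/def2-SVP in the gas phase is 39.3 kcal/mol below the complex of the two partners, with C4-C7 at 1.66 Å (bond order 0.94), O3-C6 at 1.42 Å (1.02).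

The point at 97% of that stretch is not the path's end: its energy stands 19.8 kcal/mol above the minimum at the product end of the path. The calculation gives a reaction energy of -59.1 kcal/mol in electronic energy between the minima at the two ends of the path at B3LYP-D3(BJ)/def2-SVP in the gas phase. Oxidised sulfur needs a larger basis than def2-SVP. On the same geometries the more reliable ωB97M-V/def2-TZVP gives this step a reaction energy of -49.0 kcal/mol.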